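A: The forecaster could see the structures, the bonds that change and the setting of the calculation, and none of its numbers. The step as drawn is `S(c1ccc([N+](=O)[O-])cc1)(=O)(N1C[C@@H](OCc2ccccc21)n1cnc2c1[c:8]([Cl:5])ncn2)=O.C[NH:3]C>>[C@@H]1(n2cnc3ncn[c:8]([NH+:3](C)C)c23)OCc2ccccc2N(S(=O)(=O)c2ccc(cc2)[N+]([O-])=O)C1.[Cl-:5]`.

B: What kind of step is that?

A: The drawing shows an attack by a neutral amine at a heteroaryl carbon that bears chlorine.

B: And what do the two sides show?

A: C8-N3 forms and C8-Cl5 breaks. On the right N3 bears a hydrogen, two methyl groups and a positive charge, and chlorine stands alone as chloride.

B: How did the forecaster reason from there?

A: The forecaster judged C8 to be strongly activated by the ring nitrogens near it. It thought the remote sulfonyl and nitroaryl groups would add only a slight pull. In the gas phase, charge separation should be the main cost. The forecaster argued that a neutral amine and a neutral ring would have to move toward a positive ammonium centre and a negative ring or chloride.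

B: One event, or an intermediate?

A: The forecaster reasoned that a well-defined addition intermediate would be unlikely. It expected a single concerted event, with the hydrogen on N3 leaning toward the departing chlorine in a weak contact. That contact and long-range attraction between the partners should offset part of the cost. It reasoned that the disturbance of the ring at C8 would add its own cost.

B: And the two lengths?

A: The forecaster reasoned that N3 must come close before the ring could push out chloride. C8-N3 should be somewhat longer than a finished bond. C8-Cl5 should be clearly stretched from its normal length. It thought that the contact would help chloride leave, but that the ion would not be free.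

B: What is the barrier, then?

A: The zero is the separated molecules, with gas-phase electronic energy. The origin of both geometries and energies is OrbMol v2, which is a neural network potential. The climb comes out as a 9.9 kcal/mol barrier. The blind forecast of 26.0 kcal/mol for the barrier lay 16.1 kcal/mol too high. The path started from one initial conformer.

B: What do the two bonds look like at the saddle point?

A: GFN2-xTB gave charges and Wiberg bond orders. The structure carries a bond order of 0.47 for C8-N3 at the saddle point beside a bond order of 0.80 for C8-Cl5.

B: And the distances for the new bond?

A: For that bond the computation gives C8-N3 of length 1.46 Å at the path's product end and C8-N3 measuring 1.82 Å at the saddle. The forecast of 1.68 Å for C8-N3 turned out 0.14 Å too short.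

B: The bond that breaks?

A: Here the optimised structures have C8-Cl5 of length 1.74 Å at the start of the path and C8-Cl5 measuring 1.87 Å at the saddle. The forecast of 2.15 Å for C8-Cl5 proved 0.28 Å too long. The potential was trained to match ωB97M-V in def2-TZVPD. A fit to DFT on related steps lowered the energy of the saddle point by three tenths of a kcal/mol.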